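`CC(=O)[C:7]1=[C:10](C(C)(C)C)[O:6][C:2](=[O:1])[C:9]1=[O:4]>>CC(=O)[C:7]([C:10](C(C)(C)C)=[O:6])=[C:9]=[O:4].[C-:2]#[O+:1]`

`CC[C:7]1=[C:10](C(C)(C)C)[O:6][C:2](=[O:1])[C:9]1=[O:4]>>CC[C:7]([C:10](C(C)(C)C)=[O:6])=[C:9]=[O:4].[C-:2]#[O+:1]`

The pair shown is made of two reactions of a single class: each time, from left to right as drawn, a loss of carbon monoxide from a furan-2,3-dione to an alpha-oxoketene.

The single change between the two structures is the group on C7: an acetyl group in the acetyl member, an ethyl group in the ethyl member. The left-hand side of each reaction holds one molecule, a five-membered ring of C7, C10, O6, C2 and C9, with a double bond between C7 and C10 and with carbonyl oxygens O1 on C2 and O4 on C9. The right-hand side holds two molecules: carbon monoxide, made up of C2 and O1, and an open-chain alpha-oxoketene. In both members two bonds break, O6-C2 and C2-C9, and the ring is gone. O6-C10 rises to a double bond, giving a ketone carbonyl at C10. C9-C7 rises to a double bond, and C7, C9 and O4 form the ketene unit. C7-C10 drops to a single bond. C2-O1 rises to a triple bond. The changed group stands directly on C7, an atom whose bonds change, on both sides of the reaction. On the left-hand side C7 is a ring atom, bonded to C10 and C9; on the right-hand side it is the ketene carbon that bears the C10 carbonyl. Neither broken bond ends on C7; C9, next to C7, holds one of them.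

Lower means further towards the negative; at 1.0 kcal/mol or less apart, two reaction energies are too close to call; structures are not part of the comparison: reactants and products are the gas-phase ones in both media; for both members the reaction energy is taken between the separate, relaxed molecules of the two sides, right-hand side less left-hand side; only the medium changes; the reaction energies stay electronic and at B3LYP-D3(BJ)/def2-SVP.

The reaction energies in the gas phase are 20.8 kcal/mol (the acetyl member) and 21.8 kcal/mol (the ethyl member): too close to call, the difference being 1.0 kcal/mol.

The acetyl member has a reaction energy of 21.6 kcal/mol in a conductor-like polarizable continuum model of acetonitrile, the ethyl member one of 24.0 kcal/mol, so that the acetyl member lies 2.4 kcal/mol lower.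

The ethyl member's reaction energy less the acetyl member's equals the energy of an exchange on paper, in which the ethyl member's reaction runs forwards and the acetyl member's backwards.

The step from the gas phase to the conductor-like model of acetonitrile changes the reaction energy of the acetyl member by +0.8 kcal/mol and that of the ethyl member by +2.2 kcal/mol; with its sign, the difference is +1.0 kcal/mol before and +2.4 kcal/mol after the change, 1.4 kcal/mol apart.

In this class, where 341 pairs of 235 reactions are counted, this change of medium shifts a reaction energy by 1.7 kcal/mol and the difference within a pair by 0.4 kcal/mol, median sizes; in eight pairs out of ten the difference changes by at most 1.0 kcal/mol; a lower member can be named in the gas phase in 196 pairs: in the conductor-like model of acetonitrile the same member is lower in 185, the other in 1, and the call is too close in 10; this pair is one of the pairs counted for the class.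

Looking ahead to the next pair of this class, the difference in the gas phase serves as the estimate in the conductor-like model of acetonitrile, to within 1.0 kcal/mol eight times out of ten; in 185 of the 196 ranked pairs the lower member stays the same; one reaction energy alone shifts by 1.7 kcal/mol in the median, at least double the 0.4 kcal/mol of a difference; the counts compare one setting with the other and give no verdict on the continuum model.

This pair: a change of 1.4 kcal/mol in the difference, outside the 1.0 kcal/mol that covers eight pairs in ten; the call is too close in the gas phase; in the conductor-like model of acetonitrile the lower reaction energy belongs to the acetyl member.

How often such an estimate holds was counted on some computed cases of the class; for further cases it may hold less often.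

On the same geometries the more reliable ωB97M-V/def2-TZVP gives gas-phase reaction energies of +12.4 kcal/mol for the acetyl member and +15.7 kcal/mol for the ethyl member. By those values the acetyl member has the lower reaction energy.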